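I start with what the forecaster could see. It had the drawn structures, the list of bonds that change, the level and the medium. It had no number from any calculation.

The reactant is `[H]/N=[C:8]([C:2](=O)[CH3:5])\[CH:1]=[N:3]/[H]`. I trace the atoms. The methyl carbon C5 carries H5. C5 is bonded to the carbonyl carbon C2. C2 is bonded to C8, C8 to C1, and C1 to the imine nitrogen N3. With H5 that makes a ring of six reacting atoms. N3-H5 forms. C5-H5 breaks. C2-C8 breaks. Two fragments leave: `O=[C:2]=[CH2:5]` and `N=[C:8]=[CH:1][NH2:3]`.

Now the forecast. The forecaster pictured one cyclic transfer of hydrogen with no charged intermediate. It reasoned that the polar groups would give nothing beyond good alignment of the loop. The forecaster judged the cost to be that of cutting a carbon-carbon bond and loosening a bond to hydrogen on a plain methyl group. It reasoned that two cumulated products should lie above the conjugated reactant. The imine nitrogen, the forecaster thought, should not ease the transfer by much. From related fragmentations of ketones the forecaster inferred its barrier. For the geometry it expected C2-C8 to be well stretched and H5 to be roughly midway between C5 and N3. Its guess for the position of the transition state was central.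

I go to the geometry of the calculation. I begin with the two bonds to H5. The reactant has C5-H5 at 1.10 Å at the reactant end of the path. The saddle point has C5-H5 at 1.35 Å at the transition state and N3-H5 at 1.34 Å. On the breaking bond to hydrogen: the forecast of 1.42 Å for C5-H5 was 0.07 Å too long, which counts as a hit.

Then the carbon-carbon bond. The calculation starts with C2-C8 at 1.53 Å at the reactant end of the path. At the saddle point it gives C2-C8 at 2.39 Å at the transition state. On this distance: the forecast of 2.15 Å for C2-C8 was 0.24 Å too short.

How far has each bond come? I need a measure: by bond order is meant the Wiberg bond order in the IAO basis, by charge the IAO charge, at B3LYP-D3(BJ)/def2-SVP. The calculation gives a bond order of 0.50 for C5-H5 at the transition state and a bond order of 0.21 for C2-C8. As shares of the way, N3-H5 has covered 45% of the way to its product bond order, and C5-H5 has covered 48% of the way to its product bond order. For the carbon-carbon bond, C2-C8 has covered 78% of the way to its product bond order. Averaged, the three forming and breaking bonds have made 57% of their change in bond order on average. On the position: the blind forecast that the transition state would be central holds: the transition state is central.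

What remains is the energy. The convention comes once: the level is ωB97M-V/def2-TZVP//B3LYP-D3(BJ)/def2-SVP in the gas phase and the energies are given in electronic energy, unless something else is named; a barrier is counted from the minimum at the reactant end of the path. The calculation gives a reaction energy in electronic energy between the minima at the two ends of the path at ωB97M-V/def2-TZVP//B3LYP-D3(BJ)/def2-SVP in the gas phase that comes to 36.6 kcal/mol. For the climb the calculation gives a barrier in electronic energy above the minimum at the reactant end of the path at ωB97M-V/def2-TZVP//B3LYP-D3(BJ)/def2-SVP in the gas phase that comes to 79.1 kcal/mol. On the barrier: the blind forecast of 57.0 kcal/mol for the barrier in electronic energy above the minimum at the reactant end of the path at ωB97M-V/def2-TZVP//B3LYP-D3(BJ)/def2-SVP in the gas phase was 22.1 kcal/mol too low.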